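`C[BH-:3](C)[O+:4]=[CH:6]Cc1ccco1`

Start with two bonds, H3-C6 and B3-H3, and find them in this reaction: `C[BH-:3](C)[O+:4]=[CH:6]Cc1ccco1>>C[B:3](C)[O:4][CH2:6]Cc1ccco1`. The step drawn here, read from left to right, is a hydride shift from boron to carbon in the Lewis adduct of a borane and a carbonyl compound.

What is the molecule on the left? It carries two formal charges: B3 is negative and O4 is positive. B3 bears two methyl groups, H3 and O4. O4 is double-bonded to C6. What sits at C6? One hydrogen and a methylene group, and that methylene group leads to a furan ring. That ring has five atoms, one of them oxygen, and the methylene group stands on the ring carbon next to that oxygen.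

And the molecule on the right? It has no formal charges: it is a dimethylborane whose boron carries an alkoxy group. Which bond is new there? H3-C6 forms, and C6 now bears two hydrogens. Which bond is gone? B3-H3 breaks, and B3 keeps three partners: its two methyl groups and O4. C6-O4 drops to a single bond, and O4 now stands between B3 and C6 with a single bond to each.

One set of geometries, optimised at B3LYP-D3(BJ)/def2-SVP, serves both levels; reaction energies are differences between the reactant and the product, each at its lowest located minimum; all energies are electronic energies in the gas phase. From M06-2X/def2-TZVP to ωB97M-V/def2-TZVP this step's reaction energy goes from -51.9 kcal/mol to -49.7 kcal/mol; that is a shift of +2.2 kcal/mol. In this class, with 253 steps counted, the median shift is +2.2 kcal/mol, with eight of ten between +1.8 kcal/mol and +2.6 kcal/mol; among those counted, this step lies inside that span. As to a further step of the class, the reaction energy at ωB97M-V/def2-TZVP is estimated as the one at M06-2X/def2-TZVP plus 2.2 kcal/mol, with a margin of 0.4 kcal/mol, as far as that span reaches from the median; the margin is on the shift between the two levels alone, not on how accurate either level is. On this step -51.9 kcal/mol plus 2.2 kcal/mol gives -49.7 kcal/mol, which is the value computed at ωB97M-V/def2-TZVP to the tenth.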